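`FC(F)[C:9]1=[C:5](Cl)[C:3](=[O:4])[C:7](=[O:10])[O:8]1`

Two bonds have to break, O8-C7 and C7-C3, and no bond forms between atoms that start out unbonded: `FC(F)[C:9]1=[C:5](Cl)[C:3](=[O:4])[C:7](=[O:10])[O:8]1>>[O+:10]#[C-:7].FC(F)[C:9](=[O:8])[C:5](Cl)=[C:3]=[O:4]`. The step drawn here, read from left to right, is a loss of carbon monoxide from a furan-2,3-dione to an alpha-oxoketene.

Reading the reactant: O8, C7, C3, C5 and C9 make up a five-membered ring. C7 carries O10, C3 carries O4, C5 carries the chlorine and C9 carries the difluoromethyl group. C7 is bonded to O8, C3 and O10, so cutting O8-C7 and C7-C3 leaves C7 attached to O10 alone. That pair is `[C-]#[O+]`. What remains of the ring opens into the chain `[O:4]=[C:3]=[C:5](Cl)[C:9](=[O:8])C(F)F`. Comparing the two drawings, O8-C9 rises to a double bond, C5-C9 drops to a single bond, C3-C5 rises to a double bond and C7-O10 rises to a triple bond.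

Note for later: the saddle point and the minima on both sides were optimised at B3LYP-D3(BJ)/def2-SVP alone, and every other level here is a single point on those geometries. Open questions for this step: how high is the barrier at the geometry's own level? What does each of the other levels give for this saddle point? And how far, and in which direction, does each of them stand from the geometry's own level?

The level is B3LYP-D3(BJ)/def2-SVP in the gas phase and the energies are given in electronic energy, unless something else is named; a barrier is counted from the reactant at its lowest located minimum. The geometry's own level gives a barrier of 28.6 kcal/mol in electronic energy above the reactant at its lowest located minimum at B3LYP-D3(BJ)/def2-SVP in the gas phase. Swapping the basis set gives a barrier of 25.5 kcal/mol in electronic energy above the reactant at its lowest located minimum at B3LYP-D3(BJ)/def2-TZVP//B3LYP-D3(BJ)/def2-SVP in the gas phase. A second functional on the first basis set has a barrier of 34.1 kcal/mol in electronic energy above the reactant at its lowest located minimum at ωB97X-D/def2-SVP//B3LYP-D3(BJ)/def2-SVP in the gas phase. That second functional on another basis set has a barrier of 30.1 kcal/mol in electronic energy above the reactant at its lowest located minimum at ωB97X-D/6-311+G(d,p)//B3LYP-D3(BJ)/def2-SVP in the gas phase. The third functional comes in with a barrier of 27.9 kcal/mol in electronic energy above the reactant at its lowest located minimum at M06-2X/6-311+G(d,p)//B3LYP-D3(BJ)/def2-SVP in the gas phase.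

Now the whole step, reactant against the two separated products, in the same order of levels. The geometry's own level has a 20.9 kcal/mol reaction energy in electronic energy between the separate, relaxed molecules of the two sides at B3LYP-D3(BJ)/def2-SVP in the gas phase. With the basis set swapped, the entry is a 14.0 kcal/mol reaction energy in electronic energy between the separate, relaxed molecules of the two sides at B3LYP-D3(BJ)/def2-TZVP//B3LYP-D3(BJ)/def2-SVP in the gas phase. The second functional has a 22.9 kcal/mol reaction energy in electronic energy between the separate, relaxed molecules of the two sides at ωB97X-D/def2-SVP//B3LYP-D3(BJ)/def2-SVP in the gas phase. Its entry on the other basis set is a 15.6 kcal/mol reaction energy in electronic energy between the separate, relaxed molecules of the two sides at ωB97X-D/6-311+G(d,p)//B3LYP-D3(BJ)/def2-SVP in the gas phase. The third functional has a 12.8 kcal/mol reaction energy in electronic energy between the separate, relaxed molecules of the two sides at M06-2X/6-311+G(d,p)//B3LYP-D3(BJ)/def2-SVP in the gas phase.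

Back to the barrier, this time as the distance of each level from the geometry's own. Take the basis set swap to begin with: going from B3LYP-D3(BJ)/def2-SVP to B3LYP-D3(BJ)/def2-TZVP//B3LYP-D3(BJ)/def2-SVP, in electronic energy in the gas phase, lowers the barrier, counted from the reactant at its lowest located minimum, by 3.1 kcal/mol. Then the second functional: going from B3LYP-D3(BJ)/def2-SVP to ωB97X-D/def2-SVP//B3LYP-D3(BJ)/def2-SVP, in electronic energy in the gas phase, raises the barrier, counted from the reactant at its lowest located minimum, by 5.5 kcal/mol. For its other basis set, going from B3LYP-D3(BJ)/def2-SVP to ωB97X-D/6-311+G(d,p)//B3LYP-D3(BJ)/def2-SVP, in electronic energy in the gas phase, raises the barrier, counted from the reactant at its lowest located minimum, by 1.5 kcal/mol. That leaves the third functional: going from B3LYP-D3(BJ)/def2-SVP to M06-2X/6-311+G(d,p)//B3LYP-D3(BJ)/def2-SVP, in electronic energy in the gas phase, moves the barrier, counted from the reactant at its lowest located minimum, by 0.7 kcal/mol, which counts as about the same.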